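Exam question: what happens, bond by bond, when the two ketenes drawn below join, which bond moves first, and how high is the barrier?

In `C[CH:7]=[C:6]=O` a methyl group and one hydrogen sit on C7, and C7 is doubly bonded to C6, the central carbon of that ketene. In `ClC=[C:5]=[O:8]` a chlorine and one hydrogen sit on the carbon next to C5, and C5 is doubly bonded to O8. Neither C6 nor C5 carries a hydrogen. The product drawn is `C[C@H:7]1[C:6](=O)[O:8]/[C:5]1=C\Cl`. Its ring has four atoms. The chlorine-bearing carbon stands outside the ring, joined to it by a double bond. Two bonds form, C7-C5 and C6-O8. C7-C6 drops to a single bond, and C5-O8 drops to a single bond. C6 ends up bonded to C7, O8 and its carbonyl oxygen, and C5 ends up bonded to C7, O8 and the chlorine-bearing carbon. The step drawn here, read from left to right, is a [2+2] cycloaddition of two ketenes to a 4-alkylidene beta-lactone (the diketene type).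

From the structures one would expect C7 to be the nucleophilic end of its ketene and C5 to be the electrophilic site of its partner. The forecaster reasoned that the chlorine should make C5 more electrophilic. The forecaster assumed that the methyl group would raise the nucleophilicity of C7. The methyl group should also stabilize positive character at C6. The forecaster expected C7-C5 to form first, since a nucleophilic terminal carbon would naturally bond to an electrophilic carbonyl carbon. C6-O8 was thought to become favorable only once charge had built up on O8 and C6. The forecaster concluded that the path would run in two stages, with C6-O8 closing in a second stage through the same saddle. The forecaster argued that the barrier should come from the cost of bending the cumulene at C6 and C5. The pairing of methyl and chlorine was thought to lower that cost. The forecaster judged that the transition state would be central on the overall path, since it should concern mainly a half-formed C7-C5 bond in a ring still unclosed.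

The path can now be followed from the reactant end. On it, energies are given in electronic energy at B3LYP-D3(BJ)/def2-SVP in the gas phase, unless something else is named, and a barrier is counted from the complex of the two partners. Throughout, the bond orders are of Wiberg's kind, in the IAO basis and the charges are IAO charges.

Where do the two new contacts stand on the climb? 24% into the stretch of the path in which the bonds change, the electronic energy at B3LYP-D3(BJ)/def2-SVP in the gas phase stands at 11.1 kcal/mol above the complex of the two partners; C7-C5 is 2.02 Å long (bond order 0.33), C6-O8 is 2.73 Å long (0.05).

The next thing to locate is the saddle point. The transition state comes at 45% of the stretch of the path in which the bonds change. The two new bonds can be set side by side there: at the transition state, C6-O8 is less advanced than C7-C5. The blind forecast that the transition state would be central holds: judged by how far the bond changes have come, the transition state is central.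

The next question is the height of this saddle point. The climb comes out as a 14.7 kcal/mol barrier in electronic energy above the complex of the two partners at B3LYP-D3(BJ)/def2-SVP in the gas phase. Beside it stands a 14.0 kcal/mol barrier in electronic energy above the complex of the two partners at ωB97M-V/def2-TZVP//B3LYP-D3(BJ)/def2-SVP in the gas phase. On the height, the blind forecast of 22.0 kcal/mol for the barrier in electronic energy above the complex of the two partners at B3LYP-D3(BJ)/def2-SVP in the gas phase was 7.3 kcal/mol too high.

Past the saddle point, the two new contacts are worth a second look: 49% into the stretch of the path in which the bonds change, the electronic energy at B3LYP-D3(BJ)/def2-SVP in the gas phase stands at 14.4 kcal/mol above the complex of the two partners; C7-C5 is 1.62 Å long (bond order 0.75), C6-O8 is 2.36 Å long (0.18). The point at 49% of that stretch is not the path's end: its energy stands 46.3 kcal/mol above the minimum at the product end of the path. The calculation gives a -31.9 kcal/mol reaction energy in electronic energy between the minima at the two ends of the path at B3LYP-D3(BJ)/def2-SVP in the gas phase.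

Do the two new bonds change together or one after the other? C7-C5 is half changed at 33% of the stretch of the path in which the bonds change, and C6-O8 is half changed at 72% of that stretch. The sequence: the blind forecast that C7-C5 would change before C6-O8 along the path holds: along the path C6-O8 lags behind C7-C5.

How many stages does the path have? The forecast that the path would run in two stages does not hold: the path runs in one stage.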